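Let us begin with what the forecaster had on the board: the two structures, the bonds that change, the level, the medium and the question asked. It had no number from the calculation, neither an energy nor a distance. So we draw what it drew, as the reaction stands: `COC(=O)[N-:3]/[N+:6](C)=[N:1]/C.c1coc([C:9]#[CH:7])c1>>COC(=O)[N:3]1[N:6](C)[N:1](C)[CH:7]=[C:9]1c1ccco1`.

As drawn, from left to right, this step is a 1,3-dipolar cycloaddition of an azimine to an alkyne.

Partner A is `C/[N:1]=[N+:6](\C)[N-:3]C(=O)OC`, which bears N1, N3 and N6, and partner B is `[CH:7]#[C:9]c1ccco1`, which bears C7 and C9.

We read the left side slowly. The chain of three nitrogens has N6 in the middle, with a methyl group and the formal positive charge. N3 at one end carries the formal negative charge and a methoxycarbonyl group. N1 at the other end carries a methyl group and is drawn double to N6. In partner B, C7 is the terminal carbon with its hydrogen, and C9 is the internal carbon that bears the furan ring. Two bonds form, N1-C7 and N3-C9. N1-N6 drops to a single bond, and C7-C9 is drawn triple in partner B and double in the product. The product is drawn with a five-membered ring of three nitrogens and two carbons.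

Now we follow the forecaster's thinking from those drawings. The forecaster reasoned that the charge on N3 would be spread into the carbonyl of its group, and it reasoned that this should make N3 a poorer terminus. N1 should keep its lone pair to itself and be the richer end of the chain. C7 was thought to be the more accessible end of the alkyne, and C9 should be able to pass developing charge into the furan ring. The forecaster concluded that N1-C7 should be the shorter forming bond at the transition state, and that N3-C9 should be the lagging one. It guessed a distance for each. The forecaster judged that a bent dipole lying high in energy should react readily with an alkyne activated by the furan ring. From that picture the forecaster guessed a value for the barrier above the complex of the two partners. The forecaster reasoned that so reactive a dipole should reach a central transition state, and it reasoned that the new ring would pay off only after both bonds had closed.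

Now we turn to the calculation, starting with the saddle point itself. It carries a single imaginary frequency of 377i cm-1, and the path has a single stage.

We take the forming bonds one at a time. The optimised structure has an N1-C7 distance of 1.99 Å at the transition state. The forecast of 2.15 Å for N1-C7 is 0.16 Å longer than the calculated value. On the other side of the ring it has an N3-C9 distance of 2.36 Å. The forecast of 2.45 Å for N3-C9 is 0.09 Å longer than the calculated value and counts as a hit. For scale, the finished ring carries an N1-C7 distance of 1.39 Å at the product end of the path and an N3-C9 distance of 1.45 Å.

To follow each bond on its way we switch from distances to bond orders, and by bond order is meant the Wiberg bond order in the IAO basis, by charge the IAO charge, at B3LYP-D3(BJ)/def2-SVP. At the saddle point we find a bond order of 0.42 for N1-C7 at the transition state and a bond order of 0.21 for N3-C9. Measured along the whole path, N1-C7 has covered 37% of the way to its product bond order, and N3-C9 has covered 21% of the way to its product bond order. On average the two forming bonds stand at 29% of their change in bond order. Inside the two partners the bonds stand at a bond order of 1.32 for N1-N6 and a bond order of 2.40 for C7-C9. The motion across the saddle point tells us something too: N1-C7 makes up 79% of the stretching of the two forming bonds in the imaginary mode, and N3-C9 makes up 21% of the stretching of the two forming bonds in the imaginary mode. As to where the saddle point sits on the path, the blind forecast that the transition state would be central does not hold: the transition state is early.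

Next we look at the frontier orbitals of the separate partners. For the first of them we have the HOMO of partner A at -6.5 eV at B3LYP-D3(BJ)/def2-SVP and the LUMO of partner A at -2.0 eV at B3LYP-D3(BJ)/def2-SVP. For the second we have the HOMO of partner B at -6.2 eV at B3LYP-D3(BJ)/def2-SVP and the LUMO of partner B at -0.9 eV at B3LYP-D3(BJ)/def2-SVP. Pairing them across the two molecules, the gap from the HOMO of partner A to the LUMO of partner B at B3LYP-D3(BJ)/def2-SVP, 5.6 eV, is larger than the gap from the HOMO of partner B to the LUMO of partner A at B3LYP-D3(BJ)/def2-SVP, 4.2 eV. Between the partners at the saddle point the calculation shows a net charge of 0.00 e on partner A at the transition state and a net charge of 0.00 e on partner B at the transition state.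

That leaves the energies, and first we fix the convention: energies are given in electronic energy at ωB97M-V/def2-TZVP//B3LYP-D3(BJ)/def2-SVP in the gas phase, unless something else is named, and a barrier is counted from the complex of the two partners. Across the whole step we write down a reaction energy of -50.2 kcal/mol in electronic energy between the minima at the two ends of the path at ωB97M-V/def2-TZVP//B3LYP-D3(BJ)/def2-SVP in the gas phase. For the climb itself the calculation gives a barrier of 19.2 kcal/mol in electronic energy above the complex of the two partners at ωB97M-V/def2-TZVP//B3LYP-D3(BJ)/def2-SVP in the gas phase. The blind forecast of 19.0 kcal/mol for the barrier in electronic energy above the complex of the two partners at ωB97M-V/def2-TZVP//B3LYP-D3(BJ)/def2-SVP in the gas phase lies 0.2 kcal/mol under the calculated value and counts as a hit.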